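How high is the barrier for `C/[N:1]=[C:9](\[S:2]C)[C:5](C)=[C:6]=[O:3]>>C[N:1]=[C:9]=[C:5](C)[C:6]([S:2]C)=[O:3]`, and how much does that number depend on the level of theory?

Let us begin with the bonds. S2-C6 forms and S2-C9 breaks, and that carries the sulfur, with its methyl group, from C9 over to C6. C5 stands between those two carbons. Around them the drawn skeleton rearranges: C5-C6 drops to a single bond, and C9-C5 rises to a double bond.

As drawn, from left to right, this step is a 1,3-shift that turns an imidoylketene into an oxoketenimine.

Two questions are open now. How high is the saddle point between these two structures, and what energy separates the two sides? And how far do those numbers differ from level to level?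

The saddle point and the minima on both sides were optimised at B3LYP-D3(BJ)/def2-SVP in gas phase, and every other level here is a single point on those geometries. Unless something else is named, an energy here is an electronic energy at B3LYP-D3(BJ)/def2-SVP in the gas phase, and a barrier is counted from the reactant at its lowest located minimum.

On the way from `C/N=C(\SC)C(C)=C=O` to `CN=C=C(C)C(=O)SC`, the calculation finds a barrier in electronic energy above the reactant at its lowest located minimum at B3LYP-D3(BJ)/def2-SVP in the gas phase that comes to 10.4 kcal/mol. Between the two sides lies a reaction energy of -5.3 kcal/mol in electronic energy between the separate, relaxed molecules of the two sides at B3LYP-D3(BJ)/def2-SVP in the gas phase.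

Now take the other levels one at a time, beginning with the two that differ from the geometry's own level in basis set alone.

On those geometries, B3LYP-D3(BJ)/6-31G(d) brings a barrier in electronic energy above the reactant at its lowest located minimum at B3LYP-D3(BJ)/6-31G(d)//B3LYP-D3(BJ)/def2-SVP in the gas phase that comes to 10.8 kcal/mol. Its two sides are separated by a reaction energy of -5.7 kcal/mol in electronic energy between the separate, relaxed molecules of the two sides at B3LYP-D3(BJ)/6-31G(d)//B3LYP-D3(BJ)/def2-SVP in the gas phase. Set against B3LYP-D3(BJ)/def2-SVP, B3LYP-D3(BJ)/6-31G(d)//B3LYP-D3(BJ)/def2-SVP moves the barrier, counted from the reactant at its lowest located minimum, by 0.4 kcal/mol, which counts as about the same, both in electronic energy in the gas phase.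

The other basis set in this group belongs to B3LYP-D3(BJ)/def2-TZVP, which yields a barrier in electronic energy above the reactant at its lowest located minimum at B3LYP-D3(BJ)/def2-TZVP//B3LYP-D3(BJ)/def2-SVP in the gas phase that comes to 10.1 kcal/mol. Beside it stands a reaction energy of -5.6 kcal/mol in electronic energy between the separate, relaxed molecules of the two sides at B3LYP-D3(BJ)/def2-TZVP//B3LYP-D3(BJ)/def2-SVP in the gas phase. Set against B3LYP-D3(BJ)/def2-SVP, B3LYP-D3(BJ)/def2-TZVP//B3LYP-D3(BJ)/def2-SVP moves the barrier, counted from the reactant at its lowest located minimum, by 0.3 kcal/mol, which counts as about the same, both in electronic energy in the gas phase.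

Then comes M06-2X/6-31G(d), on the same geometries, with a barrier in electronic energy above the reactant at its lowest located minimum at M06-2X/6-31G(d)//B3LYP-D3(BJ)/def2-SVP in the gas phase that comes to 16.2 kcal/mol. For the two sides, the calculation has a reaction energy of -4.8 kcal/mol in electronic energy between the separate, relaxed molecules of the two sides at M06-2X/6-31G(d)//B3LYP-D3(BJ)/def2-SVP in the gas phase. Set against B3LYP-D3(BJ)/def2-SVP, M06-2X/6-31G(d)//B3LYP-D3(BJ)/def2-SVP raises the barrier, counted from the reactant at its lowest located minimum, by 5.8 kcal/mol, both in electronic energy in the gas phase.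

Two levels remain, and they differ from each other in basis set alone. The one on the geometry's own basis set, ωB97X-D/def2-SVP, has a barrier in electronic energy above the reactant at its lowest located minimum at ωB97X-D/def2-SVP//B3LYP-D3(BJ)/def2-SVP in the gas phase that comes to 13.7 kcal/mol. With it goes a reaction energy of -5.0 kcal/mol in electronic energy between the separate, relaxed molecules of the two sides at ωB97X-D/def2-SVP//B3LYP-D3(BJ)/def2-SVP in the gas phase. Set against B3LYP-D3(BJ)/def2-SVP, ωB97X-D/def2-SVP//B3LYP-D3(BJ)/def2-SVP raises the barrier, counted from the reactant at its lowest located minimum, by 3.3 kcal/mol, both in electronic energy in the gas phase.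

Last stands ωB97X-D/6-311+G(d,p), which yields a barrier in electronic energy above the reactant at its lowest located minimum at ωB97X-D/6-311+G(d,p)//B3LYP-D3(BJ)/def2-SVP in the gas phase that comes to 13.8 kcal/mol. The two sides here show a reaction energy of -4.6 kcal/mol in electronic energy between the separate, relaxed molecules of the two sides at ωB97X-D/6-311+G(d,p)//B3LYP-D3(BJ)/def2-SVP in the gas phase. Set against B3LYP-D3(BJ)/def2-SVP, ωB97X-D/6-311+G(d,p)//B3LYP-D3(BJ)/def2-SVP raises the barrier, counted from the reactant at its lowest located minimum, by 3.4 kcal/mol, both in electronic energy in the gas phase.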